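`CS[C:3](=[S:9])[O:1][c:2]1ccc(-c2c(F)c(F)c(F)c(F)c2F)cc1`

What happens to this aryl shift from oxygen to sulfur when a pentafluorophenyl group is put on the ring?

Let us begin with the single change. One member has a hydrogen on the ring carbon opposite C2, and the other has a pentafluorophenyl group on that carbon; everything else in the two molecules is identical. Here is the pentafluorophenyl member as a reaction, `CS[C:3](=[S:9])[O:1][c:2]1ccc(-c2c(F)c(F)c(F)c(F)c2F)cc1>>CS[C:3]([S:9][c:2]1ccc(-c2c(F)c(F)c(F)c(F)c2F)cc1)=[O:1]`, and here is the starting material of the hydrogen member, `CS[C:3](=[S:9])[O:1][c:2]1ccccc1`. Read the labels with me. The aryl ring moves from O1 to S9 through its carbon C2: C2-S9 forms and C2-O1 breaks. Also, O1-C3 rises to a double bond and C3-S9 drops to a single bond. Now look at where the varied group stands. C2 gains one bond and loses another, and the group sits across the ring from it, on no reacting atom and next to none.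

Two questions are open, then. Does a group out there reach the barrier? And what do the two bonds at C2 look like in each transition state?

Energies come in at this point. The setting, unless another is named: electronic energy, ωB97M-V/def2-TZVP//B3LYP-D3(BJ)/def2-SVP, the gas phase, with a barrier measured from the reactant at its lowest located minimum. On the first question, from the hydrogen member to the pentafluorophenyl member the barrier in electronic energy above the reactant at its lowest located minimum at ωB97M-V/def2-TZVP//B3LYP-D3(BJ)/def2-SVP in the gas phase goes down by 1.2 kcal/mol, from 41.9 kcal/mol to 40.7 kcal/mol.

For the second question, go through the transition states bond by bond. By bond order is meant the Wiberg bond order in the IAO basis, at B3LYP-D3(BJ)/def2-SVP. Take C2-S9, the forming bond: the calculation has C2-S9 measuring 2.32 Å at the transition state of the hydrogen member, beside C2-S9 measuring 2.29 Å at the transition state of the pentafluorophenyl member. Then comes the breaking bond, C2-O1, and the balance between the two: the two members are about the same in the C2-O1 distance, the mean share of their change in bond order that the two forming and breaking bonds have made and the synchronicity, all at the transition state. Looking at the pentafluorophenyl member by itself, at the transition state of the pentafluorophenyl member, C2-O1 and C2-S9 are about equally far along. As for the position of the saddle point along the path, the transition state is central in both members.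

Where does the step end? The reaction energy in electronic energy between the reactant and the product, each at its lowest located minimum at ωB97M-V/def2-TZVP//B3LYP-D3(BJ)/def2-SVP in the gas phase for the hydrogen member, -14.7 kcal/mol, and that for the pentafluorophenyl member, -14.8 kcal/mol, are about the same. Last, back to the barriers: the barrier in electronic energy above the reactant at its lowest located minimum at B3LYP-D3(BJ)/def2-SVP in the gas phase for the hydrogen member, 40.4 kcal/mol, is higher than that for the pentafluorophenyl member, 39.3 kcal/mol.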